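One event across four atoms, the forecaster thought on seeing `CC(C)OC[C:8]#[CH:5].C[BH:7]C>>CC(C)OC[C:8](=[CH2:5])[B:7](C)C`.

As drawn, from left to right, this step is a hydroboration of an alkyne by a free monomeric borane, boron and hydrogen adding to one side over four centres.

I read the drawing before anything else. Partner A is `[CH:5]#[C:8]COC(C)C`, which bears C5 and C8, and partner B is `C[BH:7]C`, which bears B7 and H7. C5 is the terminal carbon of the triple bond. C8 is the internal one. It carries the methylene group that leads to the ether oxygen and on to the isopropyl group. Boron bears two methyl groups and H7. On the product side B7 is bonded to C8 and the former H7 is bonded to C5. So two bonds form, C8-B7 and C5-H7. One bond breaks, B7-H7. The C8-C5 triple bond becomes a double bond. That is my inventory. I commit to it and move on to what the forecaster made of it.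

The forecaster reasoned that the empty boron orbital would engage the alkyne pi system early along the path. It reasoned that this contact should keep the intrinsic barrier down. It expected the two methyl groups on boron to push back against that. It also expected boron on the internal carbon to add to the cost. The forecaster concluded with one value for the barrier from the separated molecules. Then came the geometry. It reasoned that H7 would be only part way across at the saddle point, so C5-H7 should stay long. It expected C8-B7 to be longer than a finished carbon-boron single bond but already well developed. The forecaster judged the transition state to be early because the pi bond would be only partly disrupted and the hydrogen transfer would have gone only a short way.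

Now the calculation, one question at a time. Before any energy I fix the terms. The level is ωB97M-V/def2-TZVP//B3LYP-D3(BJ)/def2-SVP in the gas phase and the energies are given in electronic energy, unless something else is named; a barrier is counted from the separated molecules.

First question: how do the two ends of the step stand to each other? The calculation assigns the step a -51.1 kcal/mol reaction energy in electronic energy between the separate, relaxed molecules of the two sides at ωB97M-V/def2-TZVP//B3LYP-D3(BJ)/def2-SVP in the gas phase.

Second question: how high is the pass between them? One figure is a barrier in electronic energy above the complex of the two partners at ωB97M-V/def2-TZVP//B3LYP-D3(BJ)/def2-SVP in the gas phase that comes to 5.8 kcal/mol. The figure I carry forward is a barrier in electronic energy above the separated molecules at ωB97M-V/def2-TZVP//B3LYP-D3(BJ)/def2-SVP in the gas phase that comes to 1.0 kcal/mol. The blind forecast of 12.0 kcal/mol for the barrier in electronic energy above the separated molecules at ωB97M-V/def2-TZVP//B3LYP-D3(BJ)/def2-SVP in the gas phase was 11.0 kcal/mol too high.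

Third question: the new bond to boron. The optimised structure has C8-B7 measuring 1.81 Å at the transition state. The forecast of 1.95 Å for C8-B7 was 0.14 Å too long, which counts as a hit. At the close comes C8-B7 measuring 1.57 Å at the product end of the path.

Hydrogen next. I find C5-H7 measuring 1.88 Å at the transition state. The forecast of 1.55 Å for C5-H7 was 0.33 Å too short. The path closes with C5-H7 measuring 1.09 Å at the product end of the path.

The bond that breaks is B7-H7. I compare B7-H7 measuring 1.21 Å at the reactant end of the path with B7-H7 measuring 1.25 Å at the transition state.

Lengths are done. I turn to the electrons, and I fix the terms again. By bond order is meant the Wiberg bond order in the IAO basis, by charge the IAO charge, at B3LYP-D3(BJ)/def2-SVP.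

Does charge pass between the partners, and in which direction? Partner A has given up 0.24 e of charge at the transition state, and partner B has taken up 0.24 e of charge at the transition state. I check that on single atoms. For boron I set B7 with a charge of 0.21 e at the reactant end of the path beside B7 with a charge of 0.03 e at the transition state. At the terminal carbon I set C5 with a charge of -0.21 e at the reactant end of the path beside C5 with a charge of -0.08 e at the transition state.

What does it cost to deform each partner for this geometry? The electronic distortion energy of partner B at B3LYP-D3(BJ)/def2-SVP in the gas phase, 18.3 kcal/mol, is larger than that of partner A, 5.3 kcal/mol. And what comes back once they meet? Against those costs stands an electronic interaction energy of -23.9 kcal/mol between the two distorted partners at the transition state at B3LYP-D3(BJ)/def2-SVP in the gas phase.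

Last come the bonds themselves at the saddle point. The two forming bonds show C8-B7 with a bond order of 0.50 at the transition state and C5-H7 with a bond order of 0.11. The remaining two show B7-H7 with a bond order of 0.78 and C8-C5 with a bond order of 2.31. At the transition state, C8-B7 is further along than C5-H7.

How far has each bond come? C8-B7 has made 47% of its change in bond order at the transition state. Then, C5-H7 has made 12% of its change in bond order, and B7-H7 has made 19% of its change in bond order. On average the three forming and breaking bonds stand at 26% of their change in bond order, with a synchronicity of 0.59 at the transition state. The blind forecast that the transition state would be early holds: the saddle point is early.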